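`CC[B:5](CC)[CH2:3]/[CH:1]=[CH:2]/OC(F)(F)F`

The boron atom B5 carries two ethyl groups and is bound to the methylene carbon C3. C3 is joined to C1, C1 is double-bonded to C2, and C2 bears a hydrogen and the trifluoromethoxy group through its oxygen. The reaction as drawn is `CC[B:5](CC)[CH2:3]/[CH:1]=[CH:2]/OC(F)(F)F>>CC[B:5](CC)[C@@H:2](OC(F)(F)F)[CH:1]=[CH2:3]`.

As drawn, from left to right, this step is a 1,3-borotropic shift of an allylboron compound.

Across the arrow, the bond B5-C2 forms and the bond B5-C3 breaks. C1-C2 drops to a single bond, and C3-C1 rises to a double bond. The product carries boron and the trifluoromethoxy group on the same carbon, C2, next to a terminal double bond.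

From these structures the forecaster reasoned that the oxygen on C2 would donate a lone pair into the double bond of the reactant. The forecaster argued that this stabilisation would be lost in the product. It reasoned that going from a disubstituted alkene to a monosubstituted one would favour the reactant side as well. The forecaster thought that the trifluoromethyl group would weaken any compensation from oxygen donating into the empty boron orbital of the product. The forecaster concluded that the rearrangement would run uphill. For the barrier, the forecaster reasoned that the trifluoromethoxy group would make the double bond a poorer nucleophile toward the migrating boron. It also thought that an uphill reaction would push the transition state later and higher.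

For the energies of this step, the level is ωB97M-V/def2-TZVP//B3LYP-D3(BJ)/def2-SVP in the gas phase and the energies are given in electronic energy, unless something else is named; a barrier is counted from the reactant at its lowest located minimum. The calculation places the saddle point at a barrier in electronic energy above the reactant at its lowest located minimum at ωB97M-V/def2-TZVP//B3LYP-D3(BJ)/def2-SVP in the gas phase that comes to 12.7 kcal/mol. The blind forecast of 16.0 kcal/mol for the barrier in electronic energy above the reactant at its lowest located minimum at ωB97M-V/def2-TZVP//B3LYP-D3(BJ)/def2-SVP in the gas phase came out 3.3 kcal/mol too high.

The kinds of energy can now be taken in turn, starting from this bare electronic value. With the zero-point term included, the saddle point stands at a barrier in electronic energy with zero-point energy above the reactant at its lowest located minimum at ωB97M-V/def2-TZVP//B3LYP-D3(BJ)/def2-SVP in the gas phase that comes to 13.3 kcal/mol. The enthalpy scale brings a barrier in enthalpy above the reactant at its lowest located minimum at ωB97M-V/def2-TZVP//B3LYP-D3(BJ)/def2-SVP in the gas phase that comes to 12.4 kcal/mol. The harmonic free-energy scale brings a barrier in free energy (harmonic, 1 atm) above the reactant at its lowest located minimum at ωB97M-V/def2-TZVP//B3LYP-D3(BJ)/def2-SVP in the gas phase that comes to 15.6 kcal/mol. Going from electronic energy to free energy (harmonic, 1 atm) at B3LYP-D3(BJ)/def2-SVP in the gas phase raises the barrier, counted from the reactant at its lowest located minimum, by 2.9 kcal/mol. A change of standard state yields a barrier in free energy (harmonic, 1 M) above the reactant at its lowest located minimum at ωB97M-V/def2-TZVP//B3LYP-D3(BJ)/def2-SVP in the gas phase that comes to 15.6 kcal/mol.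

The treatment of low modes after Grimme places the entropy of each vibration between that of a harmonic oscillator and that of a free rotor, closer to the rotor the softer the vibration, while zero-point energy and enthalpy stay harmonic. This treatment yields a barrier in free energy (low modes after Grimme, 1 atm) above the reactant at its lowest located minimum at ωB97M-V/def2-TZVP//B3LYP-D3(BJ)/def2-SVP in the gas phase that comes to 14.6 kcal/mol. The change of standard state then brings a barrier in free energy (low modes after Grimme, 1 M) above the reactant at its lowest located minimum at ωB97M-V/def2-TZVP//B3LYP-D3(BJ)/def2-SVP in the gas phase that comes to 14.6 kcal/mol.

The zero of the count is a choice too, and a second one yields a barrier in electronic energy above the minimum at the reactant end of the path at ωB97M-V/def2-TZVP//B3LYP-D3(BJ)/def2-SVP in the gas phase that comes to 12.7 kcal/mol.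

The step ends with a 1.6 kcal/mol reaction energy in electronic energy between the minima at the two ends of the path at ωB97M-V/def2-TZVP//B3LYP-D3(BJ)/def2-SVP in the gas phase. The step also shows a 1.6 kcal/mol reaction energy in electronic energy between the minima at the two ends of the path at B3LYP-D3(BJ)/def2-SVP in the gas phase. The two sides have a 0.1 kcal/mol reaction energy in electronic energy between the separate, relaxed molecules of the two sides at ωB97M-V/def2-TZVP//B3LYP-D3(BJ)/def2-SVP in the gas phase. The blind forecast of 4.0 kcal/mol for the reaction energy in electronic energy between the separate, relaxed molecules of the two sides at ωB97M-V/def2-TZVP//B3LYP-D3(BJ)/def2-SVP in the gas phase came out 3.9 kcal/mol too high.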